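I start from the drawing. The methyl member is `C[C:1](/[CH:8]=[CH:2]\[CH:9]=[CH2:4])=[CH2:6]`, an open chain of three conjugated double bonds. The trifluoromethyl member is `FC(F)(F)[C:1](/[CH:8]=[CH:2]\[CH:9]=[CH2:4])=[CH2:6]`, the same chain with the other group on C1. The two methylene ends are C4 and C6. C4-C6 forms, and a six-membered ring closes. In the drawn product C9-C2 rises to a double bond. C8-C1 rises to a double bond too. C4-C9 drops to a single bond. C2-C8 drops to a single bond, and C1-C6 drops to a single bond as well.

Where does the varied group sit? On C1. C1 gets no new bond. It is joined directly to C6, one of the two atoms that bond. I note it as next to a reacting atom. C4 and C6 carry only hydrogens in both members.

What would one expect from that alone? The forecaster reasoned that C1 stays trigonal from start to end, and it reasoned that the group would interfere little with the ring closure. It thought the difference should be electronic. The methyl group was expected to stabilise the reactant's double bond at C1, and that help should fade as C1-C6 loosens. The trifluoromethyl group was expected to destabilise that localised double bond, and the forecaster thought this penalty would be relieved on the way up. It also pictured the accepting group stabilising the delocalised six-electron array somewhat. The forecaster judged both effects to be small. It expected the trifluoromethyl member to have the slightly lower barrier.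

Now I need energies, and energies are given in electronic energy at ωB97M-V/def2-TZVP//B3LYP-D3(BJ)/def2-SVP in the gas phase, unless something else is named, and a barrier is counted from the reactant at its lowest located minimum. On the order of the two barriers, the blind forecast that the trifluoromethyl member would have the lower barrier holds: the barrier in electronic energy above the reactant at its lowest located minimum at ωB97M-V/def2-TZVP//B3LYP-D3(BJ)/def2-SVP in the gas phase for the methyl member, 29.0 kcal/mol, is higher than that for the trifluoromethyl member, 25.5 kcal/mol. As for the size of the gap, the blind forecast of 1.5 kcal/mol for the gap by which the trifluoromethyl member would lie below the other, both barriers taken in electronic energy above the reactant at its lowest located minimum at ωB97M-V/def2-TZVP//B3LYP-D3(BJ)/def2-SVP in the gas phase, came out 2.0 kcal/mol too small, which counts as a hit. I write the difference down plainly: the barrier in electronic energy above the reactant at its lowest located minimum at ωB97M-V/def2-TZVP//B3LYP-D3(BJ)/def2-SVP in the gas phase of the methyl member lies 3.5 kcal/mol above that of the trifluoromethyl member.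

Next I look at the saddle points. For this, bond orders are Wiberg bond orders in the IAO basis, at B3LYP-D3(BJ)/def2-SVP. The bond to ask about is C4-C6, and the two members are about the same in the C4-C6 distance and the share of its change in bond order that C4-C6 has made, all at the transition state. On the position along the path, the transition state is central in both members.

Where does each step end? At the product side, the reaction energy in electronic energy between the separate, relaxed molecules of the two sides at ωB97M-V/def2-TZVP//B3LYP-D3(BJ)/def2-SVP in the gas phase for the trifluoromethyl member, -25.9 kcal/mol, is lower than that for the methyl member, -22.7 kcal/mol.

One check remains, the geometry's own level, where the barrier in electronic energy above the reactant at its lowest located minimum at B3LYP-D3(BJ)/def2-SVP in the gas phase for the trifluoromethyl member, 24.0 kcal/mol, is lower than that for the methyl member, 26.9 kcal/mol.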